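At the reactant end of the path every bond stands as drawn: `C[C:7](=[O:6])/[C:3](Oc1ccccc1)=[C:5](/C)[CH3:8]>>C/[C:7]([OH:6])=[C:3](\Oc1ccccc1)[C:5](C)=[CH2:8]`. On the left, C7 carries O6 in a carbonyl group, a methyl group and C3. C3 carries a phenoxy group and is double-bonded to C5. C5 carries two methyl groups, and one of them is C8, which holds H8. On the right, the former H8 is bonded to O6, and C8 is a methylene end on C5. The phenoxy group on C3, the methyl group on C7 and the second methyl group on C5 stand unchanged on both sides.

Comparing the two sides gives the bonds that change. H8-C8 breaks and H8-O6 forms. C8-C5 rises to a double bond, C5-C3 drops to a single bond, C3-C7 rises to a double bond and C7-O6 drops to a single bond. C8, C5, C3, C7 and O6 make up one chain of bonded atoms, and H8 moves from one end of that chain to the other. As drawn, from left to right, this step is a [1,5] sigmatropic shift of hydrogen from a methyl group, cis to the carbonyl group, to the oxygen of an enone or enal, giving a dienol.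

Two conventions hold from here on. The level is B3LYP-D3(BJ)/def2-SVP in the gas phase, the energies are given in electronic energy and a barrier is counted from the minimum at the reactant end of the path, unless something else is named. By bond order is meant the Wiberg bond order in the IAO basis, by charge the IAO charge. The atom to watch is H8, with the distances H8-O6 and H8-C8. In the calculation, the point at 5% of the stretch of the path in which the bonds change has an electronic energy at B3LYP-D3(BJ)/def2-SVP in the gas phase of 10.4 kcal/mol above the minimum at the reactant end of the path, with 1.81 Å for H8-O6 (bond order 0.05), 1.10 Å for H8-C8 (0.88).

Where does the transition state lie? The transition state lies at 44% of the stretch of the path in which the bonds change.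

What lengths and bond orders do H8-O6 and H8-C8 have at that saddle point? The point at 44% of the stretch of the path in which the bonds change has an electronic energy at B3LYP-D3(BJ)/def2-SVP in the gas phase of 29.2 kcal/mol above the minimum at the reactant end of the path, with 1.23 Å for H8-O6 (bond order 0.43), 1.41 Å for H8-C8 (0.42).

How high does the transition state stand? The climb comes out as a 29.2 kcal/mol barrier at B3LYP-D3(BJ)/def2-SVP in the gas phase, in electronic energy, above the minimum at the reactant end of the path. Beside it stands a 32.3 kcal/mol barrier at ωB97M-V/def2-TZVP//B3LYP-D3(BJ)/def2-SVP in the gas phase, in electronic energy, above the minimum at the reactant end of the path.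

How far have the changing bonds come at the transition state? At the transition state the two forming and breaking bonds stand, on average, at 55% of their change in bond order; under 40% counts as early and over 60% as late, so it is central; the per cent of the stretch measures something else, the place on the way. The path has a single stage.

Where do H8-O6 and H8-C8 stand near the close of the stretch? The point at 97% of the stretch of the path in which the bonds change has an electronic energy at B3LYP-D3(BJ)/def2-SVP in the gas phase of 17.8 kcal/mol above the minimum at the reactant end of the path, with 0.98 Å for H8-O6 (bond order 0.77), 1.90 Å for H8-C8 (0.07). From the point at 97% of that stretch the energy has 4.8 kcal/mol yet to fall to the minimum at the product end of the path. The step as a whole carries a reaction energy of 13.0 kcal/mol at B3LYP-D3(BJ)/def2-SVP in the gas phase, in electronic energy, between the minima at the two ends of the path.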